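`c1ccc(/[CH:5]=[CH:1]/[CH2:6][SiH3:3])cc1>>c1ccc([C@H:5]([SiH3:3])[CH:1]=[CH2:6])cc1`

`COC/[CH:5]=[CH:1]/[CH2:6][SiH3:3]>>COC[C@H:5]([CH:1]=[CH2:6])[SiH3:3]`

The pair shown is made of two reactions of a single class: from left to right as drawn, a 1,3-silyl shift of an allylsilane each time.

The single change between the two structures is the group on C5: a phenyl ring in the phenyl member, a methoxymethyl group in the methoxymethyl member. On the left-hand side of each reaction stands an allylsilane, a chain of three carbons, C5, C1 and C6, with a double bond between C5 and C1 and the silyl group, Si3 with its three hydrogens, on the methylene carbon C6. On the right-hand side stands its isomer, with Si3 on C5 and a double bond between C1 and C6, and C6 is a terminal methylene end. In both members the right-hand side has the new Si3-C5 bond, and the Si3-C6 bond is gone. C6-C1 rises to a double bond, and C1-C5 drops to a single bond. The changed group stands directly on C5, an atom whose bonds change, on both sides: C5 carries it as a doubly bonded carbon on the left and as a saturated carbon bearing Si3 on the right. The phenyl member joins C5 to a ring carbon; the methoxymethyl member joins C5 to a methylene carbon, and the oxygen and its methyl group lie one and two bonds beyond that carbon.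

Only the kind of energy changes; level and medium stay B3LYP-D3(BJ)/def2-SVP and the gas phase; a difference of 1.0 kcal/mol or less is too close to call; above that, the lower reaction energy is the more negative or less positive one; both reaction energies are defined alike: the difference between the reactant and the product, each at its lowest located minimum, with the left-hand side subtracted; neither kind of energy has structures of its own: structures and harmonic frequencies are those of B3LYP-D3(BJ)/def2-SVP; the conditions behind a free energy are an ideal gas at 1 atm for each molecule, and 298.15 K. Taken in electronic energy, the reaction energy is 6.2 kcal/mol in the phenyl member's case and 1.0 kcal/mol in the methoxymethyl member's; the methoxymethyl member's reaction energy is the lower of the two, by 5.2 kcal/mol. The phenyl member has a reaction energy of 6.8 kcal/mol in free energy, the methoxymethyl member one of 1.8 kcal/mol, so that the methoxymethyl member lies 5.0 kcal/mol lower. Run the methoxymethyl member's reaction forwards and the phenyl member's backwards, on paper: the energy of that exchange is the methoxymethyl member's reaction energy less the phenyl member's. As the kind of energy changes, the phenyl member's reaction energy shifts by +0.6 kcal/mol, the methoxymethyl member's by +0.8 kcal/mol; with its sign, the difference is -5.2 kcal/mol before and -5.0 kcal/mol after the change, 0.2 kcal/mol apart. For 241 pairs from 183 reactions of the class, the median shift of a reaction energy is 0.4 kcal/mol in size, the median change of a difference 0.4 kcal/mol; eight in ten differences change by 0.9 kcal/mol or less; a lower member is named in electronic energy in 133 pairs; in free energy that member stays lower in 111, gives way in none, and the call is too close in 22; this pair is part of that count. If a further pair from the class is to be judged, the difference in free energy can be put equal to the one in electronic energy, a rule that is off by 0.9 kcal/mol or less eight times out of ten; in 111 of the 133 ranked pairs the lower member stays the same; in this class one reaction energy alone shifts no more than a difference changes: 0.4 kcal/mol against 0.4 kcal/mol in the median; the 0.9 kcal/mol reflects how the differences scatter, not how accurate the harmonic treatment is. Carried over unchanged, this pair's difference would be off by 0.2 kcal/mol, within the 0.9 kcal/mol allowed; the methoxymethyl member stays the lower member, in electronic energy and in free energy.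

How often such an estimate holds was counted on some computed cases of the class; for further cases it may hold less often.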